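Student: How do the two new bonds of this ring closure develop along the path, and how high is the top?

Start with what the drawn structures show. The first molecule is `C=CC[N+:8](=[CH2:5])[O-:2]`. In it N8 carries a formal positive charge and three neighbours: an allyl group, the methylene carbon C5 by a double bond, and O2, which carries the formal negative charge. The second molecule is `COC(=O)[CH:6]=[CH2:1]`. Here C1 is an unsubstituted methylene end, and C6 bears the methyl ester group. The product is `C=CC[N:8]1[CH2:5][C@@H:6](C(=O)OC)[CH2:1][O:2]1`, a ring of five atoms in which N8 sits between O2 and C5, and the ester stays on C6.

Comparing the two sides tells which bonds must change. C5-C6 forms, and O2-C1 forms. C5-N8 drops to a single bond, and C6-C1 drops to a single bond. The allyl group and the ester are drawn the same on both sides. At the transition state the reacting atoms form a ring of five atoms, and the calculation has it in the exo shape, with the ester carbonyl group s-trans to the reacting C6-C1 double bond.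

That leaves questions which the drawing alone leaves open. How many stages does the path have? Where on it does the transition state lie? How high is it? How do the two new bonds stand at given points?

Two conventions are needed for what comes next. For the energies, the level is B3LYP-D3(BJ)/def2-SVP in the gas phase and the energies are given in electronic energy, unless something else is named; a barrier is counted from the complex of the two partners. For the bonds, by bond order is meant the Wiberg bond order in the IAO basis.

On the number of stages, the path has a single stage.

Now walk along it from the reactant end, and look at the two gaps that have to close, from C5 to C6 and from O2 to C1. In the computed path, 23% into the stretch of the path in which the bonds change, the electronic energy at B3LYP-D3(BJ)/def2-SVP in the gas phase stands at 5.5 kcal/mol above the complex of the two partners; C5-C6 is 2.66 Å long (bond order 0.09), O2-C1 is 2.33 Å long (0.14).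

The next thing to look for is the top. According to the calculation, the transition state comes at 55% of the stretch of the path in which the bonds change. In addition, judged by how far the bond changes have come, the transition state is early. Its height comes out as a barrier of 11.2 kcal/mol in electronic energy above the complex of the two partners at B3LYP-D3(BJ)/def2-SVP in the gas phase. A single-point energy on the same geometry yields a barrier of 12.9 kcal/mol in electronic energy above the complex of the two partners at ωB97M-V/def2-TZVP//B3LYP-D3(BJ)/def2-SVP in the gas phase.

Where does each new bond reach its midpoint? For the carbon-carbon bond, C5-C6 is half changed at 64% of the stretch of the path in which the bonds change. For the oxygen-carbon bond, O2-C1 is half changed at 59% of that stretch.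

Finally, look at the same two contacts on the product side of the top, where the ring is closing: 76% into the stretch of the path in which the bonds change, the electronic energy at B3LYP-D3(BJ)/def2-SVP in the gas phase stands at 4.0 kcal/mol above the complex of the two partners; C5-C6 is 1.97 Å long (bond order 0.65), O2-C1 is 1.75 Å long (0.71).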